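The step as drawn is `FC(F)(F)[C:4](=[CH2:7])[N-:9][N+:2]#[C:6]c1ccco1>>FC(F)(F)[C:4]1=[N:9][N:2]=[C:6](c2ccco2)[CH2:7]1`. In the reactant `[CH2:7]=[C:4]([N-:9][N+:2]#[C:6]c1ccco1)C(F)(F)F`, C4 carries the trifluoromethyl group and is double-bonded to C7, a methylene end with two hydrogens. C4 also has a single bond to N9, which bears the formal negative charge. N9 is bonded to N2, which bears the formal positive charge, and N2 is triply bonded to C6. C6 carries a furan ring, joined through a ring carbon next to the ring oxygen. N9 and N2 carry no further group.

One bond forms as drawn, C6-C7. It joins the two ends of the chain C7, C4, N9, N2, C6, so a ring closes. The product `FC(F)(F)[C:4]1=[N:9][N:2]=[C:6](c2ccco2)[CH2:7]1` holds a five-membered ring with its two nitrogen atoms side by side, the trifluoromethyl group on one ring carbon and the furan ring on another. Inside that ring, C4-C7 drops to a single bond and N9-C4 rises to a double bond. C6-N2 is drawn triple on the left and double on the right. C7 keeps its two hydrogens and stands in the ring between C4 and C6. Both formal charges are gone on the right.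

As drawn, from left to right, this step is a 1,5-electrocyclisation of an N-vinyl nitrile imine.

Two conventions apply from here on. Unless the sentence names something else, read every energy as electronic energy at B3LYP-D3(BJ)/def2-SVP in the gas phase and every barrier as measured from the minimum at the reactant end of the path. The bond orders are of Wiberg's kind, in the IAO basis.

The path runs in one stage. The bond to watch is C6-C7. At 24% of the stretch of the path in which the bonds change, the electronic energy at B3LYP-D3(BJ)/def2-SVP in the gas phase is 17.1 kcal/mol above the minimum at the reactant end of the path, with C6-C7 at 2.43 Å (bond order 0.26).

Where does the transition state lie? The transition state is reached at 34% of the stretch of the path in which the bonds change. Look at C6-C7 there once more. At 34% of the stretch of the path in which the bonds change, the electronic energy at B3LYP-D3(BJ)/def2-SVP in the gas phase is 17.7 kcal/mol above the minimum at the reactant end of the path, with C6-C7 at 2.34 Å (bond order 0.34).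

How high is the barrier of the step? The step has a barrier that comes to 17.7 kcal/mol in electronic energy above the minimum at the reactant end of the path at B3LYP-D3(BJ)/def2-SVP in the gas phase. Beside it stands a barrier that comes to 13.8 kcal/mol in electronic energy above the minimum at the reactant end of the path at ωB97M-V/def2-TZVP//B3LYP-D3(BJ)/def2-SVP in the gas phase.

Is the transition state early or late? Early or late is judged here by the bond order: the forming bond has come 28% of its way at the transition state (early under 40%, late over 60%), which makes it early; the place on the way, in per cent of the stretch, is a second measure.

Where does C6-C7 pass the midpoint of its change? C6-C7 reaches half of its change at 51% of the stretch of the path in which the bonds change.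

For the remaining stretch, C6-C7 is again the bond to read. At 100% of the stretch of the path in which the bonds change, the electronic energy at B3LYP-D3(BJ)/def2-SVP in the gas phase is 17.5 kcal/mol below the minimum at the reactant end of the path, with C6-C7 at 1.62 Å (bond order 0.96).

From the point at 100% of that stretch the energy has 18.5 kcal/mol yet to fall to the minimum at the product end of the path. The calculation finds a -36.0 kcal/mol reaction energy in electronic energy between the minima at the two ends of the path at B3LYP-D3(BJ)/def2-SVP in the gas phase. This step's reaction energy is better taken from ωB97M-V/def2-TZVP, which on the same geometries gives -47.1 kcal/mol.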